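`C[C:8]1=[C:7](Br)[CH2:4][C:5](=O)[O:1][CH2:6]1`

The six-membered ring of the reactant holds one carbon-carbon double bond, between C7 and C8. C8 carries a methyl group and C7 carries a bromine atom. C4 is a methylene group standing between C7 and the carbonyl carbon C5. C6 is a methylene group standing between C8 and the ring oxygen O1, so C5 and O1 make up the ester group of the ring. The step as drawn is `C[C:8]1=[C:7](Br)[CH2:4][C:5](=O)[O:1][CH2:6]1>>C[C:8]([C:7](Br)=[CH2:4])=[CH2:6].O=[C:5]=[O:1]`. The step drawn here, read from left to right, is a retro-hetero-Diels-Alder loss of carbon dioxide from a 3,6-dihydro-2-pyranone to a diene.

The drawing fixes the bookkeeping. Two ring bonds break, C4-C5 and C6-O1. C4-C7 rises to a double bond, C8-C6 rises to a double bond, and C7-C8 drops to a single bond. O1-C5 rises to a double bond. C4 and C6 thus end up as the two methylene ends of a chain of four carbon atoms, with the bromine atom still on C7 and the methyl group still on C8. C5 leaves with its two oxygen atoms as carbon dioxide.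

The forecaster reasoned that this was a six-electron pericyclic process with no intermediate, so the path should run through a single transition state in one stage. The forecaster judged the carbon-oxygen bond C6-O1 to be intrinsically weaker than the carbon-carbon bond C4-C5. Stretching C6-O1 should build carboxylate-like charge on the oxygen atoms, and the carbonyl group could delocalize that charge. The methyl-bearing C8 should support the positive character developing at C6. C6-O1 was expected to run clearly ahead, and C4-C5 should lag and complete its rupture only on the far side of the transition state. The forecaster reasoned that the diene would be partly formed at the transition state, but that further bond stretching would be needed before the fragments could separate. The forecaster concluded that the transition state would lie centrally. The forecaster argued that two strong bonds had to break, and that the stability of carbon dioxide would repay only part of that cost at the transition state. The forecaster concluded that the step would be a demanding thermal process, with a barrier in a range it named in advance.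

The path can now be followed from the reactant end to the product end. Barriers are counted from the minimum at the reactant end of the path; unless something else is named they are given in electronic energy, in the gas phase, at B3LYP-D3(BJ)/def2-SVP. Throughout, by bond order is meant the Wiberg bond order in the IAO basis.

Now the number of stages. The blind forecast that the path would run in one stage holds: the path runs in one stage.

The bonds to watch are the two ring bonds that break, C4-C5 and C6-O1. At 1% of the stretch of the path in which the bonds change the electronic energy at B3LYP-D3(BJ)/def2-SVP in the gas phase is 12.5 kcal/mol above the minimum at the reactant end of the path, with C4-C5 at 1.53 Å (bond order 0.93), C6-O1 at 1.58 Å (0.86).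

Where does the transition state lie? The transition state lies at 53% of the stretch of the path in which the bonds change. And how do the two ring bonds stand at that point? At 53% of the stretch of the path in which the bonds change the electronic energy at B3LYP-D3(BJ)/def2-SVP in the gas phase is 41.3 kcal/mol above the minimum at the reactant end of the path, with C4-C5 at 1.76 Å (bond order 0.62), C6-O1 at 2.20 Å (0.27). On the place of the saddle point, the blind forecast that the transition state would be central holds: judged by how far the bond changes have come, the transition state is central.

The next question concerns its height. The saddle point stands at a barrier of 41.3 kcal/mol in electronic energy above the minimum at the reactant end of the path at B3LYP-D3(BJ)/def2-SVP in the gas phase. Beside it stands a barrier of 46.9 kcal/mol in electronic energy above the minimum at the reactant end of the path at ωB97M-V/def2-TZVP//B3LYP-D3(BJ)/def2-SVP in the gas phase. The blind forecast of 36.0 kcal/mol for the barrier in electronic energy above the minimum at the reactant end of the path at B3LYP-D3(BJ)/def2-SVP in the gas phase came out 5.3 kcal/mol too low.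

Do the two ring bonds change in one sweep, or one after the other? C6-O1 is half changed at 40% of the stretch of the path in which the bonds change, and C4-C5 is half changed at 62% of that stretch. The blind forecast that C6-O1 would change before C4-C5 along the path holds: along the path C4-C5 lags behind C6-O1.

The remaining place to inspect lies beyond the transition state, where the same two ring bonds can be read once again. At 73% of the stretch of the path in which the bonds change the electronic energy at B3LYP-D3(BJ)/def2-SVP in the gas phase is 35.2 kcal/mol above the minimum at the reactant end of the path, with C4-C5 at 2.00 Å (bond order 0.32), C6-O1 at 2.35 Å (0.08). At 73% of that stretch the path is not yet at its end: the energy there lies 33.6 kcal/mol above the minimum at the product end of the path. The step as a whole has a reaction energy of 1.6 kcal/mol in electronic energy between the minima at the two ends of the path at B3LYP-D3(BJ)/def2-SVP in the gas phase.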